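The bonds made and broken stand in `O=[C:1]1[O:4][C@@H:5]2[CH:10]=[CH:9][C@@:7]1(Cl)[C:8](c1ccco1)=[CH:6]2>>O=[C:1]=[O:4].Cl[c:7]1[cH:9][cH:10][cH:5][cH:6][c:8]1-c1ccco1`: C7-C1 breaks and C5-O4 breaks, and none is drawn as forming. The step drawn here, read from left to right, is a retro-Diels-Alder loss of carbon dioxide from the bicyclic adduct of a 2-pyrone and an alkyne. C1 and O4 leave as carbon dioxide. The six atoms left behind, C5, C6, C8, C7, C9 and C10, stay in one ring, drawn as a benzene ring in the product, with the chlorine on C7 and the furan ring on C8. What has to be known? How high is the saddle point between the bicycle and the two products? And when someone quotes "the barrier", which quantity is meant?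

A number needs its terms fixed. Here what follows is electronic energy at ωB97M-V/def2-TZVP on geometries from B3LYP-D3(BJ)/def2-SVP in the gas phase wherever nothing else is named, with each barrier counted from the reactant at its lowest located minimum. On those terms the step faces a barrier in electronic energy above the reactant at its lowest located minimum at ωB97M-V/def2-TZVP//B3LYP-D3(BJ)/def2-SVP in the gas phase that comes to 17.6 kcal/mol.

What becomes of that figure once zero-point energy enters? The count then stands at a barrier in electronic energy with zero-point energy above the reactant at its lowest located minimum at ωB97M-V/def2-TZVP//B3LYP-D3(BJ)/def2-SVP in the gas phase that comes to 16.0 kcal/mol. The correction taken alone has a size too: going from electronic energy to electronic energy with zero-point energy at B3LYP-D3(BJ)/def2-SVP in the gas phase lowers the barrier, counted from the reactant at its lowest located minimum, by 1.6 kcal/mol.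

The enthalpy of activation is the difference in heat content between the saddle point and the reactant, thermal terms included. For this step the calculation arrives at a barrier in enthalpy above the reactant at its lowest located minimum at ωB97M-V/def2-TZVP//B3LYP-D3(BJ)/def2-SVP in the gas phase that comes to 16.2 kcal/mol. Its correction can be checked in the same way: going from electronic energy to enthalpy at B3LYP-D3(BJ)/def2-SVP in the gas phase lowers the barrier, counted from the reactant at its lowest located minimum, by 1.4 kcal/mol.

Does free energy move the count again? The harmonic treatment yields a barrier in free energy (harmonic, 1 atm) above the reactant at its lowest located minimum at ωB97M-V/def2-TZVP//B3LYP-D3(BJ)/def2-SVP in the gas phase that comes to 15.7 kcal/mol. As a correction, going from electronic energy to free energy (harmonic, 1 atm) at B3LYP-D3(BJ)/def2-SVP in the gas phase lowers the barrier, counted from the reactant at its lowest located minimum, by 1.9 kcal/mol.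

Next, what does the handling of the low modes do? Treated after Grimme, they bring a barrier in free energy (low modes after Grimme, 1 atm) above the reactant at its lowest located minimum at ωB97M-V/def2-TZVP//B3LYP-D3(BJ)/def2-SVP in the gas phase that comes to 15.8 kcal/mol. The matching correction is plain as well: going from electronic energy to free energy (low modes after Grimme, 1 atm) at B3LYP-D3(BJ)/def2-SVP in the gas phase lowers the barrier, counted from the reactant at its lowest located minimum, by 1.8 kcal/mol.

The standard state remains to be tested. The harmonic count now shows a barrier in free energy (harmonic, 1 M) above the reactant at its lowest located minimum at ωB97M-V/def2-TZVP//B3LYP-D3(BJ)/def2-SVP in the gas phase that comes to 15.7 kcal/mol. With the low modes after Grimme, the step has a barrier in free energy (low modes after Grimme, 1 M) above the reactant at its lowest located minimum at ωB97M-V/def2-TZVP//B3LYP-D3(BJ)/def2-SVP in the gas phase that comes to 15.8 kcal/mol.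

Now hold the geometries still and change the method, returning to bare electronic energy. In the calculation, the barrier in electronic energy above the reactant at its lowest located minimum in the gas phase, always with the saddle point and the minima on both sides as optimised at B3LYP-D3(BJ)/def2-SVP, comes to 12.5 kcal/mol at B3LYP-D3(BJ)/def2-SVP, 12.0 kcal/mol at B3LYP-D3(BJ)/6-31G(d), 14.9 kcal/mol at PBE0-D3(BJ)/def2-TZVP, 16.1 kcal/mol at ωB97X-D/6-311+G(d,p) and 17.6 kcal/mol at ωB97M-V/def2-TZVP. Each of these can be set against the level of the geometries. The first comparison keeps the same functional: going from B3LYP-D3(BJ)/def2-SVP to B3LYP-D3(BJ)/6-31G(d)//B3LYP-D3(BJ)/def2-SVP, in electronic energy in the gas phase, moves the barrier, counted from the reactant at its lowest located minimum, by 0.5 kcal/mol, which counts as about the same. Changing the functional as well, going from B3LYP-D3(BJ)/def2-SVP to PBE0-D3(BJ)/def2-TZVP//B3LYP-D3(BJ)/def2-SVP, in electronic energy in the gas phase, raises the barrier, counted from the reactant at its lowest located minimum, by 2.4 kcal/mol. Likewise, going from B3LYP-D3(BJ)/def2-SVP to ωB97X-D/6-311+G(d,p)//B3LYP-D3(BJ)/def2-SVP, in electronic energy in the gas phase, raises the barrier, counted from the reactant at its lowest located minimum, by 3.6 kcal/mol.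

Where does the step lead? The path ends with a reaction energy of -51.1 kcal/mol in electronic energy between the minima at the two ends of the path at ωB97M-V/def2-TZVP//B3LYP-D3(BJ)/def2-SVP in the gas phase. It also carries a reaction energy of -56.5 kcal/mol in electronic energy between the minima at the two ends of the path at B3LYP-D3(BJ)/def2-SVP in the gas phase.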